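Question: for the addition of `[CH2-:6]/[N+:8](C)=[CH:7]\[C:5](C)=[O:2]` to `C[C:1]#[C:4]Br`, which bonds change, and what barrier do the levels of theory at hand assign to the one saddle point?

Two bonds have to be made: C7-C4 forms and C6-C1 forms. No bond is broken outright. The whole change, with labels, is `C/[N+:8]([CH2-:6])=[CH:7]/[C:5](C)=[O:2].C[C:1]#[C:4]Br>>C[N:8]1[CH2:6][C:1](C)=[C:4](Br)[C@H:7]1[C:5](C)=[O:2]`. In `C/[N+:8]([CH2-:6])=[CH:7]/[C:5](C)=[O:2]` the nitrogen N8 carries a positive formal charge and a methyl group, and it stands between the two carbon ends that react. C6 is a methylene end with a negative formal charge. C7 bears one hydrogen and the acetyl group, whose carbonyl carbon is C5 and whose oxygen is O2. In `C[C:1]#[C:4]Br` the triple bond joins C1, which bears a methyl group, and C4, which bears the bromine. The bromine-bearing carbon is joined to the acetyl-bearing carbon, and the methyl-bearing carbon to the methylene end. C4-C1 drops to a double bond, and C7-N8 drops to a single bond. The product `C[C:5](=[O:2])[C@@H:7]1[C:4](Br)=[C:1](C)[CH2:6][N:8]1C` is a five-membered ring made of N8, C6, C1, C4 and C7, with the acetyl group still outside the ring on C7.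

The saddle point has the acetyl carbonyl group turned s-cis to the reacting C7-N8 double bond. It and the minima on both sides were optimised at B3LYP-D3(BJ)/def2-SVP in the gas phase; every other level is a single point on those geometries.

How high is the barrier at the geometry's own level, and what does each other level make of it? A convention comes before any energy: unless something else is named, an energy here is an electronic energy at B3LYP-D3(BJ)/def2-SVP in the gas phase, and a barrier is counted from the separated molecules. The optimisation level itself yields a barrier of 3.4 kcal/mol in electronic energy above the separated molecules at B3LYP-D3(BJ)/def2-SVP in the gas phase. For the energy of the ring closure it yields a reaction energy in electronic energy between the separate, relaxed molecules of the two sides at B3LYP-D3(BJ)/def2-SVP in the gas phase that comes to -72.1 kcal/mol.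

What happens when the same method is given the other basis set? The single points there lead to a barrier of 6.3 kcal/mol in electronic energy above the separated molecules at B3LYP-D3(BJ)/def2-TZVP//B3LYP-D3(BJ)/def2-SVP in the gas phase. As for the difference, set against B3LYP-D3(BJ)/def2-SVP, B3LYP-D3(BJ)/def2-TZVP//B3LYP-D3(BJ)/def2-SVP raises the barrier, counted from the separated molecules, by 2.9 kcal/mol, both in electronic energy in the gas phase. Between the two sides of the step this level has a reaction energy in electronic energy between the separate, relaxed molecules of the two sides at B3LYP-D3(BJ)/def2-TZVP//B3LYP-D3(BJ)/def2-SVP in the gas phase that comes to -65.3 kcal/mol.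

Next in the list stands a level with another method and another basis set. It assigns the saddle point a barrier of 4.9 kcal/mol in electronic energy above the separated molecules at M06-2X/6-31G(d)//B3LYP-D3(BJ)/def2-SVP in the gas phase. Here set against B3LYP-D3(BJ)/def2-SVP, M06-2X/6-31G(d)//B3LYP-D3(BJ)/def2-SVP raises the barrier, counted from the separated molecules, by 1.6 kcal/mol, both in electronic energy in the gas phase. The product side comes with a reaction energy in electronic energy between the separate, relaxed molecules of the two sides at M06-2X/6-31G(d)//B3LYP-D3(BJ)/def2-SVP in the gas phase that comes to -78.3 kcal/mol.

One level remains. Its single points produce a barrier of 9.2 kcal/mol in electronic energy above the separated molecules at ωB97X-D/def2-TZVP//B3LYP-D3(BJ)/def2-SVP in the gas phase. For the two sides of the step they produce a reaction energy in electronic energy between the separate, relaxed molecules of the two sides at ωB97X-D/def2-TZVP//B3LYP-D3(BJ)/def2-SVP in the gas phase that comes to -73.0 kcal/mol. For the barrier, set against B3LYP-D3(BJ)/def2-SVP, ωB97X-D/def2-TZVP//B3LYP-D3(BJ)/def2-SVP raises the barrier, counted from the separated molecules, by 5.8 kcal/mol, both in electronic energy in the gas phase.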